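In the reactant `C/[C:9](O)=[C:4](/[NH2:1])[C:5](N)=O` the two alkene carbons each carry two groups. C9 holds a methyl group and a hydroxyl group. C4 holds the amino nitrogen N1 and the carboxamide carbon C5. In the product `C[C:9](O)([C-:4]=[NH2+:1])[C:5](N)=O` C9 is tetrahedral and holds the methyl group, the hydroxyl group and C5. C4 keeps N1 alone besides C9, and it is drawn with a negative formal charge next to a positive one on N1.

Which bonds must change? C5-C9 forms and C5-C4 breaks. The carboxamide carbon moves from one alkene carbon to its neighbour, so C4, C5 and C9 make up a ring of three atoms at the transition state.

What would one expect from the structures alone? The forecaster reasoned that C5 would lean over toward C9 while still attached to C4. It reasoned that the new bond would begin to form with the old one largely intact, so that C5-C9 would change before C5-C4. The forecaster thought that a charge-separated product without any solvent around it should cost a great deal of energy. The forecaster concluded that the transition state should therefore be late. It saw no reason to expect a hidden intermediate, and it expected the bridged arrangement to carry the molecule over in a single continuous stage. The barrier was expected to sit above the cost of making the product.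

Two conventions come before the path is followed. For the energies, barriers are counted from the minimum at the reactant end of the path; unless something else is named they are given in electronic energy, in the gas phase, at B3LYP-D3(BJ)/def2-SVP. For the bonds, bond orders are Wiberg bond orders in the IAO basis.

Where do the three ring atoms stand at the reactant end of the stretch? The thing to look at is the distance from C5 to each of its two partners. The calculation gives this starting position: 1% into the stretch of the path in which the bonds change, the electronic energy at B3LYP-D3(BJ)/def2-SVP in the gas phase stands at 28.6 kcal/mol above the minimum at the reactant end of the path; C5-C9 is 2.27 Å long (bond order 0.05), C5-C4 is 1.52 Å long (0.95).

How high is the top of the path? The calculation gives a 61.0 kcal/mol barrier in electronic energy above the minimum at the reactant end of the path at B3LYP-D3(BJ)/def2-SVP in the gas phase. On the same geometries it gives a 59.2 kcal/mol barrier in electronic energy above the minimum at the reactant end of the path at ωB97M-V/def2-TZVP//B3LYP-D3(BJ)/def2-SVP in the gas phase. On the height, the blind forecast of 55.0 kcal/mol for the barrier in electronic energy above the minimum at the reactant end of the path at B3LYP-D3(BJ)/def2-SVP in the gas phase came out 6.0 kcal/mol too low.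

Where along the path does that top lie? On the position, the blind forecast that the transition state would be late does not hold: judged by how far the bond changes have come, the transition state is central.

Do the two bonds to C5 change one after the other? On the sequence, the forecast that C5-C9 would change before C5-C4 along the path stays open: the calculation does not settle it.

Is there a pause anywhere on the way? On the shape of the path, the forecast that the path would run in one stage holds: along the path the bonds change in one stage.

What remains is the product end, where the same two distances from C5 are the thing to look at again. In the calculation, 99% into the stretch of the path in which the bonds change, the electronic energy at B3LYP-D3(BJ)/def2-SVP in the gas phase stands at 46.6 kcal/mol above the minimum at the reactant end of the path; C5-C9 is 1.60 Å long (bond order 0.83), C5-C4 is 2.24 Å long (0.06).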